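In `C[C:5](=[O:8])/[CH:7]=[CH:3]\[O:4][CH:2]=O` the carbonyl carbon C2 carries a hydrogen and is tied through O4 to C3. In `COc1ccccc1[C:2](=O)[O:4]/[CH:3]=[CH:7]\[C:5](C)=[O:8]` a 2-methoxyphenyl group stands on C2 in place of that hydrogen, and the remaining atoms are unchanged. C3 is doubly bonded to C7, and C7 is joined to C5, which carries a methyl group and the oxygen O8.

The step, drawn for the hydrogen member, is `C[C:5](=[O:8])/[CH:7]=[CH:3]\[O:4][CH:2]=O>>C/[C:5]([O:8][CH:2]=O)=[CH:7]/[CH:3]=[O:4]`. O8-C2 forms and O4-C2 breaks, while C7-C3 and C5-O8 drop to single bonds and C5-C7 and C3-O4 rise to double bonds. The one change in structure therefore sits directly on a reacting atom, C2, which gains one bond to oxygen and loses another.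

The forecaster expected the barrier to depend chiefly on how electrophilic C2 would be and on the cost of bending it toward a tetrahedral arrangement. The forecaster reasoned that the aryl ring would donate into the carbonyl and leave C2 less electrophilic. The forecaster argued that this conjugation would be largely spent as C2 became tetrahedral. The forecaster concluded that the hydrogen member would have the lower barrier, and it guessed a figure for the gap between the two members.

Barriers are counted from the reactant at its lowest located minimum; unless something else is named they are given in electronic energy, in the gas phase, at ωB97M-V/def2-TZVP//B3LYP-D3(BJ)/def2-SVP. On the order of the two members, the blind forecast that the hydrogen member would have the lower barrier holds: the barrier in electronic energy above the reactant at its lowest located minimum at ωB97M-V/def2-TZVP//B3LYP-D3(BJ)/def2-SVP in the gas phase for the 2-methoxyphenyl member, 19.4 kcal/mol, is higher than that for the hydrogen member, 15.9 kcal/mol. The blind forecast of 4.0 kcal/mol for the gap by which the hydrogen member would lie below the other, both barriers taken in electronic energy above the reactant at its lowest located minimum at ωB97M-V/def2-TZVP//B3LYP-D3(BJ)/def2-SVP in the gas phase, came out 0.5 kcal/mol too large, which counts as a hit. Taken from one group on C2 to the other, the barrier in electronic energy above the reactant at its lowest located minimum at ωB97M-V/def2-TZVP//B3LYP-D3(BJ)/def2-SVP in the gas phase of the 2-methoxyphenyl member lies 3.5 kcal/mol above that of the hydrogen member.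

The two saddle points can now be examined around C2. Bond orders are Wiberg bond orders in the IAO basis and charges are IAO charges, at B3LYP-D3(BJ)/def2-SVP. The incoming oxygen is the natural place to begin, and O8-C2 at the transition state of the 2-methoxyphenyl member, 1.75 Å, is longer than that bond at the transition state of the hydrogen member, 1.71 Å. For the departing oxygen, O4-C2 at the transition state of the 2-methoxyphenyl member, 1.75 Å, is longer than that bond at the transition state of the hydrogen member, 1.70 Å. Each member can then be read on its own. In the first of the pair, O8-C2 at the transition state of the hydrogen member, 1.71 Å, and O4-C2, 1.70 Å, are about the same. In the second, O8-C2 at the transition state of the 2-methoxyphenyl member, 1.75 Å, and O4-C2, 1.75 Å, are about the same. As for the position along the path, the transition state is central in both members.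

C2 itself bears the varied group, and the charge on C2 at the transition state of the 2-methoxyphenyl member, 0.54 e, is more positive than that at the transition state of the hydrogen member, 0.42 e. At the two oxygens between which it moves, the two members are about the same in the charge on O8 and the charge on O4, all at the transition state. At the end of the step, the reaction energy in electronic energy between the separate, relaxed molecules of the two sides at ωB97M-V/def2-TZVP//B3LYP-D3(BJ)/def2-SVP in the gas phase for the hydrogen member, 2.7 kcal/mol, and that for the 2-methoxyphenyl member, 3.2 kcal/mol, are about the same. For comparison, the barrier in electronic energy above the reactant at its lowest located minimum at B3LYP-D3(BJ)/def2-SVP in the gas phase for the hydrogen member, 14.5 kcal/mol, is lower than that for the 2-methoxyphenyl member, 17.1 kcal/mol.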